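`CO[C:6]1=[CH:7][C@@H:4](F)[C:1]1=O>>CO[C:6](/[CH:7]=[CH:4]/F)=[C:1]=O`

`CO[C:6]1=[CH:7][C@H:4](Oc2ccccc2)[C:1]1=O>>CO[C:6](/[CH:7]=[CH:4]/Oc1ccccc1)=[C:1]=O`

The two reactions shown share their class: either one, taken from left to right as drawn, is an electrocyclic ring opening of a cyclobutenone to a vinylketene.

The fluoro member and the phenoxy member share one skeleton: on the left-hand side, a four-membered ring carrying a ketone and a methoxy group, and on the right-hand side, an open chain. In the ring of each left-hand side, C1 is the ketone carbon, C6 carries the methoxy group and is double-bonded to C7, and C4 is the saturated carbon, with one hydrogen, bonded to C1 and C7. On each right-hand side the ring is gone: C1 is the central carbon of a ketene, joined to C6, and the chain runs on through C7 to C4. C1-C4 breaks. C1-C6 rises to a double bond, C7-C4 rises to a double bond, and C6-C7 drops to a single bond. The one change from member to member is the group on C4: a fluorine atom in the fluoro member, a phenyl ring bound through oxygen in the phenoxy member. On both sides of both reactions that group sits directly on C4, an atom whose bonds change; on the right-hand side C4 is the end of the new alkene.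

Reaction energies are ranked with their signs, the more negative being the lower, and not ranked at 1.0 kcal/mol or less apart; right-hand side less left-hand side, taken between the reactant and the product, each at its lowest located minimum: that is either member's reaction energy; the level B3LYP-D3(BJ)/def2-SVP and the gas phase are common to the four reaction energies; the four numbers rest on the structures optimised at B3LYP-D3(BJ)/def2-SVP, on which the harmonic frequencies are computed at the same level; in the free energies the temperature is 298.15 K and each molecule is an ideal gas at 1 atm.

The fluoro member has a reaction energy of 11.1 kcal/mol in electronic energy, the phenoxy member one of 10.3 kcal/mol; neither is named as the lower, since 0.8 kcal/mol is too close to call.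

In free energy the fluoro member shows a reaction energy of 8.5 kcal/mol, the phenoxy member one of 7.2 kcal/mol; the difference comes to 1.3 kcal/mol, and the lower value belongs to the phenoxy member.

The difference, the phenoxy member's reaction energy less the fluoro member's, is what a formal exchange would cost or give: the phenoxy member's reaction forwards together with the fluoro member's backwards.

Between electronic energy and free energy the shifts in reaction energy are -2.6 kcal/mol for the fluoro member, -3.1 kcal/mol for the phenoxy member; with its sign, the difference is -0.8 kcal/mol before and -1.3 kcal/mol after the change, 0.5 kcal/mol apart.

From 256 reactions of this class 275 pairs were formed and counted: by size, reaction energies shift by 2.0 kcal/mol in the median and differences change by 0.5 kcal/mol; eight in ten differences change by no more than 1.0 kcal/mol; 198 pairs can be ranked in electronic energy, and in free energy the ranking is unchanged in 188, reversed in none and lost, as too close, in 10; the pairs counted for the class include this pair.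

Looking ahead to the next pair of this class, carry the difference in electronic energy over unchanged; eight times out of ten the difference in free energy lies within 1.0 kcal/mol of that; the ranking is kept in 188 of 198 ranked pairs; one reaction energy alone shifts by 2.0 kcal/mol in the median, at least double the 0.5 kcal/mol of a difference; what is measured is the change of the kind of energy, not the error of the harmonic treatment.

The rule, applied to this pair, misses by 0.5 kcal/mol, within the 1.0 kcal/mol allowed; in electronic energy no lower member can be named, while in free energy the phenoxy member lies lower.

How often such an estimate holds was counted on some computed cases of the class; for further cases it may hold less often.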